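What barrier does the step `C=C[N:7]=[N+:9]=[N-:2].C[C:5](C)=[CH:1]C1CC1>>C=C[N:7]1[N:9]=[N:2][C@H:1](C2CC2)[C:5]1(C)C` have at each of several levels of theory, all applied to one set of optimised structures?

Two bonds have to be made, N7-C5 and N2-C1, and the drawing shows none that breaks outright. N7-N9 drops to a single bond, and C5-C1 drops to a single bond. N9-N2 is drawn double on both sides. As drawn, from left to right, this step is a 1,3-dipolar cycloaddition of an azide to an alkene. In the azide `C=C[N:7]=[N+:9]=[N-:2]`, N7 carries a vinyl group, and N9 stands between N7 and N2. In the alkene `C[C:5](C)=[CH:1]C1CC1`, C5 carries two methyl groups, and C1 carries a hydrogen and a cyclopropyl ring. The new bonds join the ends of the azide chain to the two alkene carbons. The product `C=C[N:7]1[N:9]=[N:2][C@H:1](C2CC2)[C:5]1(C)C` holds a five-membered ring of N7, N9, N2, C1 and C5, with the vinyl group still on N7.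

The saddle point between these two sides was located at B3LYP-D3(BJ)/def2-SVP, and there the reacting atoms form a ring of five atoms. The minima on both sides were optimised at that same level, and each further level below is a single point on those geometries. Three questions are open. How high is the barrier at the geometry's own level? What does each further level give for it, and by how much does the number shift? What reaction energy belongs to each level?

Start with the geometry's own level. Unless something else is named, an energy here is an electronic energy at B3LYP-D3(BJ)/def2-SVP in the gas phase and a barrier is counted from the separated molecules. The calculation gives a barrier of 14.5 kcal/mol at B3LYP-D3(BJ)/def2-SVP in the gas phase, in electronic energy, above the separated molecules. For the two sides of the step it finds a reaction energy of -27.4 kcal/mol at B3LYP-D3(BJ)/def2-SVP in the gas phase, in electronic energy, between the separate, relaxed molecules of the two sides.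

Next in line, on the same structures, the step shows a barrier of 20.2 kcal/mol at M06-2X/6-311+G(d,p)//B3LYP-D3(BJ)/def2-SVP in the gas phase, in electronic energy, above the separated molecules. Going from B3LYP-D3(BJ)/def2-SVP to M06-2X/6-311+G(d,p)//B3LYP-D3(BJ)/def2-SVP, in electronic energy in the gas phase, raises the barrier, counted from the separated molecules, by 5.7 kcal/mol. The companion number is a reaction energy of -32.4 kcal/mol at M06-2X/6-311+G(d,p)//B3LYP-D3(BJ)/def2-SVP in the gas phase, in electronic energy, between the separate, relaxed molecules of the two sides.

Two levels remain, and their names put them side by side. The single point on the saddle structure yields a barrier of 21.2 kcal/mol at ωB97M-V/def2-TZVP//B3LYP-D3(BJ)/def2-SVP in the gas phase, in electronic energy, above the separated molecules. Going from B3LYP-D3(BJ)/def2-SVP to ωB97M-V/def2-TZVP//B3LYP-D3(BJ)/def2-SVP, in electronic energy in the gas phase, raises the barrier, counted from the separated molecules, by 6.7 kcal/mol. Beside it stands a reaction energy of -31.6 kcal/mol at ωB97M-V/def2-TZVP//B3LYP-D3(BJ)/def2-SVP in the gas phase, in electronic energy, between the separate, relaxed molecules of the two sides.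

Last in the series, the step comes out with a barrier of 23.1 kcal/mol at ωB97X-D/def2-TZVP//B3LYP-D3(BJ)/def2-SVP in the gas phase, in electronic energy, above the separated molecules. Going from B3LYP-D3(BJ)/def2-SVP to ωB97X-D/def2-TZVP//B3LYP-D3(BJ)/def2-SVP, in electronic energy in the gas phase, raises the barrier, counted from the separated molecules, by 8.6 kcal/mol. The answer closes with a reaction energy of -28.7 kcal/mol at ωB97X-D/def2-TZVP//B3LYP-D3(BJ)/def2-SVP in the gas phase, in electronic energy, between the separate, relaxed molecules of the two sides.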